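Student: When this acetyl-bearing ylide meets vinylcyclopropane, what happens to the bonds along the way, and how high is the climb?

Tutor: Let us begin at the reactant end, where the two molecules are still intact. One partner is `CC(=O)[N-:8][N+:1](C)=[CH2:4]`. In it N1 carries a formal positive charge, a methyl group and a double bond to the methylene carbon C4, while its neighbour N8 carries the formal negative charge and the acetyl group. The other partner is `C1CC1[CH:7]=[CH2:6]`, a cyclopropane ring attached to C7, which is doubly bonded to the terminal methylene C6. The product is `CC(=O)[N:8]1[N:1](C)[CH2:4][C@@H:7](C2CC2)[CH2:6]1`, a five-membered ring holding two adjacent nitrogen atoms.

Comparing the drawings tells us what has to happen. C4-C7 forms and N8-C6 forms, and these two bonds close the ring. C4-N1 drops to a single bond, and C7-C6 drops to a single bond as well. The cyclopropyl group ends up on C7, which becomes a stereocentre, and the calculation followed the exo arrangement.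

Three questions stay open. Does the path pass through one stage or several? Where on it does the transition state lie? How high is the barrier?

Two conventions are needed to read what comes next. On the bonds, charges are IAO charges and bond orders are Wiberg bond orders in the IAO basis. On the energies, barriers are counted from the complex of the two partners; unless something else is named they are given in electronic energy, in the gas phase, at B3LYP-D3(BJ)/def2-SVP.

Now walk along the path and keep your eyes on the two gaps, C4 to C7 and N8 to C6. In the calculation, at 25% of the stretch of the path in which the bonds change the electronic energy at B3LYP-D3(BJ)/def2-SVP in the gas phase is 11.1 kcal/mol above the complex of the two partners, with C4-C7 at 2.43 Å (bond order 0.16), N8-C6 at 2.52 Å (0.11).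

As for the number of stages, the path has a single stage. On the position of the top, the transition state comes at 46% of the stretch of the path in which the bonds change, and judged by how far the bond changes have come, the transition state is early.

What does that top cost? The path's own summit stands as a 14.6 kcal/mol barrier in electronic energy above the complex of the two partners at B3LYP-D3(BJ)/def2-SVP in the gas phase. Single-point energies on the same geometries yield a 16.9 kcal/mol barrier in electronic energy above the complex of the two partners at ωB97M-V/def2-TZVP//B3LYP-D3(BJ)/def2-SVP in the gas phase.

You may also ask how far along each new bond reaches its midpoint. For the carbon-carbon contact, C4-C7 is half changed at 49% of the stretch of the path in which the bonds change. For the nitrogen-carbon contact, N8-C6 is half changed at 62% of that stretch.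

Finally look at the product end, where the ring atoms approach their final distances and the two former double bonds have given up their extra bonding. There, at 96% of the stretch of the path in which the bonds change the electronic energy at B3LYP-D3(BJ)/def2-SVP in the gas phase is 16.9 kcal/mol below the complex of the two partners, with C4-C7 at 1.58 Å (bond order 0.95), N8-C6 at 1.66 Å (0.87).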